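`C[C:7]1(C)[CH:6]=[C:2](c2cccnc2)[CH:4]=[CH:8][S:9]1`

Study notes, for later. What sits at the reacting atoms: C7 carries two methyl groups and is bonded to S9 and C6. C2, two atoms along the ring from C7, carries a pyridine ring, attached at the position meta to the pyridine nitrogen. C6, C4 and C8 each carry one hydrogen, and S9 is bonded to C7 and C8 with no substituent of its own. The step as drawn: `C[C:7]1(C)[CH:6]=[C:2](c2cccnc2)[CH:4]=[CH:8][S:9]1>>C[C:7](C)=[CH:6]/[C:2](c1cccnc1)=[CH:4]\[CH:8]=[S:9]`. The step drawn here, read from left to right, is a six-electron ring opening of a 2H-thiopyran, in which the bond from sulfur to the saturated ring carbon breaks, to an open-chain thiocarbonyl compound with a cis middle double bond. The reactant is a six-membered ring of five carbons and one sulfur, with two carbon-carbon double bonds inside the ring. The product is an open chain running C7, C6, C2, C4, C8, S9: the carbon with the two methyl groups stands at one end, and sulfur, bonded to C8 alone, stands at the other. S9-C7 is lost, and the product side has no bond between atoms that stood unbonded in the reactant. S9-C8 rises to a double bond. C7-C6 rises to a double bond. C2-C4 rises to a double bond. C6-C2 drops to a single bond. C4-C8 drops to a single bond. Electronic energies in the gas phase are used throughout; by reaction energy is meant the difference between the reactant and the product, each at its lowest located minimum; only the level of the energy changes: the geometries are those of B3LYP-D3(BJ)/def2-SVP. This step's reaction energy reads 13.0 kcal/mol at B3LYP-D3(BJ)/def2-SVP and 17.7 kcal/mol at ωB97M-V/def2-TZVP: a shift of +4.7 kcal/mol. In this class, with 290 steps counted, the shift has its median at +5.6 kcal/mol; +3.8 kcal/mol to +7.0 kcal/mol holds eight of ten; this step is among those counted and lies inside that span. On a further step of the class, the estimate of the reaction energy at ωB97M-V/def2-TZVP is the value at B3LYP-D3(BJ)/def2-SVP plus 5.6 kcal/mol, give or take 1.8 kcal/mol, that span's farthest reach from its median; the margin is on the shift between the two levels alone, not on how accurate either level is. Applied to this step, the rule turns 13.0 kcal/mol into 18.6 kcal/mol (plus 5.6 kcal/mol); at ωB97M-V/def2-TZVP the calculation gives 17.7 kcal/mol; the difference, 0.9 kcal/mol, is inside the margin.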